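Question: which bonds change in the step below, how far is its barrier corrected between two kinds of energy, and what margin belongs to a further reaction of the class?

The reactant `C1COC([C:4]#[N+:7][N-:8][CH:3]=[CH2:2])O1` carries a dioxolane ring on C4 and a vinyl group on N8, and the product is `C1COC([C:4]2=[N:7][N:8]=[CH:3][CH2:2]2)O1`. As drawn, from left to right, this step is a 1,5-electrocyclisation of an N-vinyl nitrile imine.

The reactant joins the dioxolane ring to an open chain of five atoms, C4, N7, N8, C3 and C2. The ring carbon that stands between the two oxygens bears one hydrogen and is bonded to C4, and C4 itself bears no hydrogen. C4 is triply bonded to N7, which bears the formal positive charge. N7 is singly bonded to N8, which bears the formal negative charge and has no hydrogen. N8 is singly bonded to C3, a carbon with one hydrogen, and C3 is doubly bonded to C2, a methylene end with two hydrogens. The two ends of the chain are C4 and C2.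

The step joins these two ends: C4-C2 forms, and it is the one new bond between atoms. No bond breaks. C4-N7 drops to a double bond. C3-C2 drops to a single bond. N8-C3 rises to a double bond. N8-N7 is drawn single on both sides. The dioxolane ring and its bond to C4 are drawn alike on both sides.

What is new in the product is a five-membered ring, neutral at every atom as drawn, in which C2 is a methylene bonded to both C3 and C4.

In this class one molecule passes through the saddle point; level, geometries and harmonic frequencies: B3LYP-D3(BJ)/def2-SVP, gas phase; both barriers count from the reactant at its lowest located minimum. The energy that vibrations keep at absolute zero, the zero-point energy, differs between starting point and saddle point: that difference is added. 17.0 kcal/mol in electronic energy, 16.2 kcal/mol with zero-point energy: a correction of -0.8 kcal/mol. In the 99 reactions counted for this class the median correction is -0.7 kcal/mol, four in five from -0.8 kcal/mol to -0.5 kcal/mol. For a further reaction of the class: its electronic barrier less 0.7 kcal/mol, margin 0.2 kcal/mol: enough in at least four of five counted reactions. Here: 17.0 kcal/mol less 0.7 kcal/mol leaves 16.3 kcal/mol, against 16.2 kcal/mol computed: 0.1 kcal/mol apart, inside the margin.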